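The reaction as drawn is `c1cc(ccc1O)-n1c(C[CH:5]=[CH2:8])c2c(n1)ccc(c2)O.c1c([C:9]#[N+:2][O-:4])ccc(c1)F>>c1c(ccc(c1)[C:9]1[CH2:8][C@H:5](Cc2n(-c3ccc(O)cc3)nc3ccc(cc23)O)[O:4][N:2]=1)F`. Read left to right, the step is a cycloaddition of a nitrile oxide to a terminal alkene. On the left stands the substrate, whose alkene unit consists of C5 and the methylene end C8. C5 bears a methylene link to a fused bicyclic ring system with two adjacent ring nitrogens. One of these nitrogens bears a para-hydroxyphenyl ring, and the fused system carries a hydroxyl group of its own. Beside it stands the fluorophenyl nitrile oxide, in which C9 bears the fluorinated ring and is triple-bonded to a positively charged N2. N2 in turn bears the negatively charged O4. In the product, C8-C9 and C5-O4 are new bonds. C8-C5 turns into a single bond there, C9 and N2 are joined by a double bond, and N2-O4 is a single bond. The product holds a five-membered ring with one nitrogen next to one oxygen, and both hydroxyl groups appear unchanged on the two sides.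

The forecaster was given the structures, the changing bonds, the method and the questions, and no number. The forecaster reasoned that a strongly exothermic step should have an early transition state with unequal forming bonds. The forecaster expected C8-C9 to be the more advanced bond because C8 should be unhindered and bonding there should place developing character on the substituted C5. It expected C5-O4 to be the longer bond, since the oxygen would approach the substituted carbon and a forming bond of this kind should be long. The forecaster judged the alkene to be unactivated because the methylene spacer should insulate it from the ring system. The forecaster argued that the large aromatic systems and the phenol hydroxyl groups should bind the two partners to each other before reaction. It reasoned that part of this binding should be lost at the transition state, which should raise the barrier above that of separated partners.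

Behind both energies and geometries stands OrbMol v2, a neural network potential. The potential aims to copy ωB97M-V/def2-TZVPD. Energies and geometries both carry a correction from a small network taught on related steps at the potential's target DFT level. Barriers are counted from the two partners' complex, in gas-phase electronic energy. This step has an activation barrier of 18.3 kcal/mol; the blind guess of 15.0 kcal/mol for the barrier lies 3.3 kcal/mol under the calculated value. For the overall change the calculation shows an energy change of -47.7 kcal/mol, between the path's two minima. The start is one located arrangement of the partners, in one conformer, which need not be the lowest.

The charges and the Wiberg bond orders were taken from GFN2-xTB. At the saddle point the new bonds carry a C8-C9 bond order of 0.26 in the transition structure and a C5-O4 bond order of 0.18. The bonds of the alkene and the nitrile oxide carry a C8-C5 bond order of 1.69, a C9-N2 bond order of 2.07 and an N2-O4 bond order of 1.37. The substrate has given up electron density at the saddle point, and the fluorophenyl nitrile oxide has taken up electron density at the saddle point.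

In the product the new bonds measure a C8-C9 distance of 1.51 Å in the path's last minimum and a C5-O4 distance of 1.44 Å at the product end of the path. The saddle point itself has C8-C9 at 2.16 Å in the transition structure; the guess of 2.22 Å for C8-C9 is 0.06 Å longer than the calculated value. The oxygen side shows C5-O4 of length 2.30 Å at the transition state; the guess of 2.43 Å for C5-O4 is 0.13 Å longer than the calculated value.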